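A: Take this step, a ketone meeting a ruthenium hydride: `C=CCN/C(N)=N\CCC[C@@H](N)[C:4](C)=[O:5].[RuH:6]<-1<-2<-3<-4<-56(<-[NH2:3]CC[N]6S(=O)(c6ccc(C)cc6)=O)<-[cH]6[cH]1[cH]5[cH]2[cH]3[cH]46>>C=CCN/C(N)=N\CCC[C@@H](N)[C@H:4](C)[OH:5].[Ru:6]<-1<-2<-3<-4<-56([N](CC[NH:3]6)S(c6ccc(C)cc6)(=O)=O)<-[cH]6[cH]1[cH]5[cH]4[cH]2[cH]63`.
B: In the drawing C4-H6 and O5-H3 form while Ru6-H6 and N3-H3 break.
A: C4-O5 is the carbonyl of a methyl ketone, and the chain on C4 ends in an allyl guanidine, with a primary amine on the carbon beside C4. In the drawing that ketone stands apart from the ruthenium complex.
B: What happens here is the reduction of a carbonyl group by a ruthenium hydride and the amine bound beside it.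
A: And what sits on the metal?
B: The ligands of Ru6 at the start include benzene and a tosylated ethylenediamine. N3 is the amine end of that diamine, bonded to Ru6, and the tosyl group sits on the other nitrogen. The drawing also gives C4 a defined configuration at the end, and the stereocentre bearing the primary amine stays as it was.
A: The origin of coordinates and energies is OrbMol v2 (a neural network potential).
B: Do the partners stay together, and what do their bonds look like at each point?
A: The two drawn molecules form a single complex at the start and at the end. Bond lengths at the start and the end are left out, as too few were checked.
B: Then how far along are the hydrogens at the transition state?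
A: C4-H6 is 1.23 Å in the transition state, and Ru6-H6 comes to 1.86 Å at the transition state. O5-H3 stands at 1.27 Å in the transition state, and at the transition state N3-H3 measures 1.23 Å. At the saddle point the hydride lies nearer to carbon than to the metal but still bridges both, and the proton is on the move.
B: What about the carbonyl, the metal and the angles around the moving hydrogens?
A: At the transition state O5-C4 comes to 1.33 Å, and Ru6-N3 is 2.08 Å in the transition state. The angle Ru6-H6-C4 is 155° at the saddle point, and at the saddle point the angle N3-H3-O5 comes to 166°.
B: And the energies?
A: OrbMol v2 approximates ωB97M-V/def2-TZVPD; a small network taught at this level on similar steps corrected its electronic energies.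
B: From which point do we count?
A: The measure is gas-phase electronic energy, from the first minimum. The path passes through a saddle point 20.9 kcal/mol above the start. Only one starting conformer and arrangement of the partners was followed.
B: And where does it finish?
A: The end lies 6.2 kcal/mol above the start. That leaves a barrier of 14.7 kcal/mol for the way back.
B: Is anything missing from these energies?
A: Zero-point energy is left out of the electronic energies, while a hydrogen moves in this step.
B: Do both hydrogens cross at a single stage?
A: A stop on the way, at an ion pair in which only the hydride has moved, is not ruled out by this method, and it would mean a second saddle point.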